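Here is today's problem. Take the rearrangement `C=[C:7]=[C:6](C=O)[CH2:3][C:8](C)=O>>C=[C:7]([C:8](C)=O)[C:6](C=O)=[CH2:3]`, in which one molecule gives one molecule. How high is the barrier above the reactant, and what is the reaction energy? The convention for the answer comes next. The saddle point and the energies are the RGD1 data set's: electronic energies at B3LYP-D3/TZVP in the gas phase, each side as the set optimised it. The set assigned the saddle point to this reaction with a trained classifier and reports no path followed from it at a DFT level. Bond orders (Wiberg, IAO basis) and IAO charges are ours, at B3LYP-D3(BJ)/def2-SVP on the set's geometries.

Now let us solve it, and you begin with the drawn structures. In the reactant, C3 is a methylene carbon that sits between C6 and the acetyl carbon C8. C6 also carries the aldehyde group and is double-bonded to C7, the middle carbon of the allene. In the product, where is the acetyl group? It stands on C7. So C8-C7 forms and C8-C3 breaks. C6-C3 rises to a double bond, and C7-C6 drops to a single bond. Which atoms take part? C3, C6, C7 and C8, and at the transition state they form a ring of four atoms.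

How far from its two partners does the acetyl carbon stand at the saddle point? The optimised structure has 2.05 Å for C8-C7 and 2.11 Å for C8-C3 at the transition state. Which of the two bonds has changed further there? On their shares: C8-C7 has made 37% of its change in bond order, and C8-C3 has made 62% of its change in bond order. What of the two bonds that only change order? The analysis shows a C6-C3 bond order of 1.28 and a C7-C6 bond order of 1.29. Where does that place the saddle point between the two sides? On that question, the transition state is central.

Now you can ask for the height. The calculation finds a barrier above the reactant that comes to 69.3 kcal/mol. And how do the two sides compare in energy? The computed result is a reaction energy of -7.1 kcal/mol. For the way back, you then have a reverse barrier of 76.4 kcal/mol above the product.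

The answer: a barrier of 69.3 kcal/mol above the reactant at B3LYP-D3/TZVP; a reaction energy of -7.1 kcal/mol at B3LYP-D3/TZVP.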